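The question is how high the barrier is for `c1(ccccc1)COC(=O)NC(C)(C)c1n[c:5](c2c(n1)[nH]c(=O)o2)[O-:1].[CH2:7]([Br:8])c1ccc(F)cc1>>n1c2c(oc(=O)[nH]2)[c:5](nc1C(NC(OCc1ccccc1)=O)(C)C)[O:1][CH2:7]c1ccc(cc1)F.[Br-:8]`, and how long O1-C7 and C7-Br8 are at the transition state.

The forecaster pictured O1 attacking C7 from the rear with bromide leaving on the opposite side. The forecaster reasoned that this oxyanion should be a weak nucleophile for an anion. It thought that the charge would be spread over the ring nitrogens and the fused ring. The forecaster judged O1 to be much less basic than a simple phenoxide. Bromide should be a good leaving group, but the forecaster expected little driving force with so stabilised an anion. The forecaster thought that the benzylic carbon would help through conjugation with its ring. It assumed that C7 would be open to attack and that the para fluorine would have little net effect. The forecaster concluded that the barrier should be higher than for a simple phenoxide. It reasoned that a weak nucleophile and a small driving force should give a transition state central to slightly late. The forecaster expected C7-Br8 to be clearly stretched and O1-C7 to remain longer than a normal ether bond.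

Read off the drawing, O1-C7 forms and C7-Br8 breaks, and bromine appears among the products as bromide. C5 bears O1 on both sides of the arrow.

As drawn, the step is a displacement of halide from an alkyl halide by an aryloxide.

How high does the barrier lie? Energies are gas-phase electronic energy, counted from the partners' complex, except where stated. Behind the energies and coordinates stands a neural network potential named OrbMol v2. For the step as drawn, the calculation returns a 19.4 kcal/mol barrier. The blind guess of 16.0 kcal/mol for the barrier proved 3.4 kcal/mol too low. The barrier rests on a single starting conformer.

What do the charges and the bonds look like at the transition state? Bond orders (Wiberg) and charges were taken from GFN2-xTB. On the charges, the substrate has given up charge at the saddle point, and the fluorobenzyl bromide has taken up charge at the transition state. The ring bond to the attacking oxygen appears with a C5-O1 bond order of 1.43 in the transition state. For the two bonds drawn as forming and breaking, the optimised structure has an O1-C7 bond order of 0.28 and a C7-Br8 bond order of 0.49.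

Now the distances, beginning with the bond to bromine: the geometries have a C7-Br8 distance of 1.97 Å at the path's start and C7-Br8 measuring 2.51 Å in the transition structure. The guess of 2.38 Å for C7-Br8 proved 0.13 Å too short. The oxygen side of C7 shows O1-C7 measuring 1.46 Å at the end of the path alongside O1-C7 measuring 2.04 Å in the transition state. The guess of 2.00 Å for O1-C7 came out 0.04 Å too short. The potential aims to copy ωB97M-V with def2-TZVPD.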